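We start at the reactant end, with both molecules on the board as drawn: `C[N-:4][N+:7]#[C:5]C1CCC1.C[N:3]=[CH2:9]>>C[N:4]1[N:7]=[C:5](C2CCC2)[N:3](C)[CH2:9]1`. Take the partner on the left first. N4 bears a methyl group and a formal negative charge. N4 is bonded to N7, which carries a formal positive charge, and N7 is joined to C5 by a triple bond. C5 bears a cyclobutyl group, a ring of four carbons. In the partner on the right, N3 bears a methyl group and is joined by a double bond to C9, a methylene end.

Now we read the right-hand side of the arrow. N4, N7, C5, N3 and C9 stand in a ring of five atoms, and no formal charge is left. The cyclobutyl group stays on C5, and the methyl groups stay on N3 and N4. Two bonds form, C5-N3 and N4-C9, and each of them joins one molecule to the other. N3-C9 drops to a single bond. C5-N7 goes from a triple bond to a double bond as drawn.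

As drawn, from left to right, this step is a 1,3-dipolar cycloaddition of a nitrile imine to an imine.

We have two new bonds to follow along one path, and we put our questions as we walk it. For the numbers to come, unless something else is named, an energy here is an electronic energy at B3LYP-D3(BJ)/def2-SVP in the gas phase and a barrier is counted from the complex of the two partners. For the bonds, charges are IAO charges and bond orders are Wiberg bond orders in the IAO basis.

Where on the stretch in which the bonds change does the transition state lie? The transition state lies at 25% of the stretch of the path in which the bonds change. How high does the transition state stand? The computed path carries a barrier of 7.2 kcal/mol above the complex of the two partners, in electronic energy at B3LYP-D3(BJ)/def2-SVP in the gas phase. Beside it stands a barrier of 8.6 kcal/mol above the complex of the two partners, in electronic energy at ωB97M-V/def2-TZVP//B3LYP-D3(BJ)/def2-SVP in the gas phase.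

Now our eyes go to C5 and N3, then to N4 and C9. At 25% of the stretch of the path in which the bonds change, the electronic energy at B3LYP-D3(BJ)/def2-SVP in the gas phase is 7.2 kcal/mol above the complex of the two partners, with C5-N3 at 2.14 Å (bond order 0.27), N4-C9 at 2.43 Å (0.19).

We keep the same two bonds in view, C5-N3 and N4-C9, and move along the stretch. At 99% of that stretch the energy is -43.8 kcal/mol, with C5-N3 at 1.44 Å (bond order 1.02), N4-C9 at 1.48 Å (0.96). At 99% of that stretch the path is not yet at its end: the energy there lies 10.0 kcal/mol above the minimum at the product end of the path. The calculation gives a reaction energy that comes to -53.8 kcal/mol between the minima at the two ends of the path, in electronic energy at B3LYP-D3(BJ)/def2-SVP in the gas phase.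

Do C5-N3 and N4-C9 change together, or one after the other? Along the path N4-C9 lags behind C5-N3. In the calculation, C5-N3 has made half of its change by 37% of the stretch of the path in which the bonds change, and N4-C9 has made half of its change by 56% of that stretch.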